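`[Au+:5]<-1(<-[P:4](C2CCCCC2)(C2CCCCC2)C2CCCCC2)<-[C:6](#[C:2]1c1cccc(c1[NH2:3])CCC[NH:7]c1ccc(cc1)C(OCC)=O)C`

The organic partner is an aryl alkyne, held side-on at Au5 through C2 and C6, and you asked what the neighbouring amino group does to it. Here is the step:

`[Au+:5]<-1(<-[P:4](C2CCCCC2)(C2CCCCC2)C2CCCCC2)<-[C:6](#[C:2]1c1cccc(c1[NH2:3])CCC[NH:7]c1ccc(cc1)C(OCC)=O)C>>[Au:5](<-[P:4](C1CCCCC1)(C1CCCCC1)C1CCCCC1)[C:2]1=[C:6]([NH2+:3]c2c(cccc12)CCC[NH:7]c1ccc(C(=O)OCC)cc1)C`

What happens here is the attack of an ortho heteroatom on an aryl alkyne bound to gold. An arrow in the drawing marks a ligand atom that lends electrons to the metal, and neighbouring carbons with arrows are held side-on as one unit. A neural network potential named OrbMol v2 supplied both energies and geometries. The ligands on Au5 at the start include tricyclohexylphosphine.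

Now read the organic part atom by atom. C6 carries a methyl group, and C2 is bonded to a benzene ring. On that ring, the carbon next to the alkyne carries N3, an amino group with H3 as one of its hydrogens. The next carbon along carries a propyl chain, which ends at N7, a secondary amine. N7 sits on a second benzene ring, and that ring has an ethyl ester para to N7.

In the drawing C6-N3 forms, and Au5-C6 breaks. In the drawn end, C2, C6, N3 and the ring carbons between N3 and C2 make up a new ring, fused to the benzene ring as in an indole. Au5 sits on C2 with its phosphine, C6 keeps its methyl group, and N3 carries a positive sign and both its hydrogens. The complex is a cation with one charge, computed without a counterion. This is one step of the cycle, from a complex treated as already formed.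

The drawing gives the bonds and leaves the shape open, so let us ask it in turn. Does the side-on hold give way to gold on C2 alone, and when? Au5-C6 moves from 2.29 Å through 2.73 Å at the saddle point to 3.05 Å, and Au5-C2 runs from 2.29 Å through 2.11 Å in the transition state to 2.06 Å. The angle Au5-C2-C6 is 75° in the reactant form, 106° at the saddle and 127° in the product form.

How far apart are N3 and C6 along the path, and what happens to the alkyne carbons meanwhile? At the transition state C6-N3 is 2.30 Å, in the product form 1.50 Å, and C2-C6 reads 1.25 Å at the saddle point, against 1.23 Å in the reactant form and 1.34 Å in the product form.

Does the phosphine keep its place on the gold? At the saddle point the angle P4-Au5-C2 is 172°, in the product form 175°, and Au5-P4 goes from 2.31 Å in the reactant form to 2.30 Å at the saddle point and to 2.32 Å in the product form.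

Does the far end of the propyl chain take any part? The contact H3···N7 goes from 3.9 Å in the reactant form to 2.3 Å at the saddle and to 1.8 Å in the product form.

Finally, what does the step cost in energy? OrbMol v2 imitates ωB97M-V/def2-TZVPD, and a small network taught at that level on like steps corrected its electronic energies. Zero-point energy is left out of the electronic energies. Counting starts at the first minimum, with gas-phase electronic energy. The path runs through a saddle point 13.1 kcal/mol above the start. One starting conformer lies behind the barrier. The second minimum sits 11.7 kcal/mol below the first, and the product form then faces an activation barrier of 24.8 kcal/mol for the way back.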